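Let us put the two structures on the board, `C[C@@H:5](c1ccncc1)/[CH:1]=[CH:8]\[CH:4]=[CH2:7]` on the left and `C/[C:5](c1ccncc1)=[CH:1]\[CH:8]=[CH:4]/[CH3:7]` on the right, and begin where the forecaster began. The forecaster pictured a hydrogen that migrates across the cis-diene, shared between the two ends of the carbon chain while the double bonds shift along by one position. It reasoned that the electrons would be redistributed in one go and that no charged intermediate would appear.

What we can read off the drawings ourselves is simple. C5 carries a methyl group, the pyridyl ring, the chain carbon C1 and H5. The chain then runs from C1 through C8 and C4 to the terminal methylene C7. On the product side the former H5 sits on C7. H5-C5 breaks and H5-C7 forms. C5-C1 rises to a double bond and C1-C8 drops to a single bond. C8-C4 rises to a double bond and C4-C7 drops to a single bond.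

How high would the barrier be? The forecaster reasoned that the methyl group and the pyridyl ring make C5 a tertiary centre, so that the bond to H5 would be weakened against that of a plain methylene. It thought that the ring would stabilise whatever delocalised character develops at the chain ends. The forecaster argued that the new double bond at C5 would be conjugated with the rest of the diene and with the ring, so that the product should be the more stable side. Both effects were expected to bring the barrier below that of an unsubstituted cis-pentadiene. The forecaster judged that the shift would still be demanding, since the hydrogen would have to bridge two carbons set apart along the chain.

For the geometry, the forecaster expected the hydrogen close to midway between C5 and C7, with both partial bonds stretched beyond a normal bond from carbon to hydrogen. It reasoned that a more stable product should pull the saddle point toward the reactant side, so that the breaking bond would be the shorter of the two. The forecaster judged that asymmetry mild, and its guess for the position was central.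

We turn to the calculation, geometry before energy. At the start, the optimised reactant has an H5-C5 distance of 1.10 Å at the reactant end of the path. At the saddle point we find an H5-C5 distance of 1.43 Å at the transition state. The forecast of 1.40 Å for H5-C5 is 0.03 Å shorter than the calculated value and counts as a hit. On the other side of the hydrogen, the optimised structure shows an H5-C7 distance of 1.43 Å. For this contact, the forecast of 1.49 Å for H5-C7 is 0.06 Å longer than the calculated value and counts as a hit. The vibrational analysis yields a single imaginary frequency of 1585i cm-1, and H5-C5 makes up 53% of the stretching of the two forming and breaking bonds in the imaginary mode.

How far have the bonds come? A word on terms: by bond order is meant the Wiberg bond order in the IAO basis, by charge the IAO charge. The hydrogen is bound by a bond order of 0.45 for H5-C5 at the transition state and a bond order of 0.46 for H5-C7. Along the carbon chain we read a bond order of 1.26 for C5-C1, a bond order of 1.52 for C1-C8 and a bond order of 1.41 for C8-C4. In terms of progress, H5-C5 stands at 51% of its change in bond order, and H5-C7 stands at 47% of its change in bond order. Turning to where the saddle point lies on the path: the blind forecast that the transition state would be central holds: the saddle point is central.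

That leaves the energy, and we fix the convention once: the level is B3LYP-D3(BJ)/def2-SVP in the gas phase and the energies are given in electronic energy, unless something else is named; a barrier is counted from the reactant at its lowest located minimum. Across the whole step the calculation has a reaction energy in electronic energy between the separate, relaxed molecules of the two sides at B3LYP-D3(BJ)/def2-SVP in the gas phase that comes to -7.5 kcal/mol. A second functional on the same geometries gives a barrier in electronic energy above the reactant at its lowest located minimum at M06-2X/6-31G(d)//B3LYP-D3(BJ)/def2-SVP in the gas phase that comes to 35.4 kcal/mol. A third gives a barrier in electronic energy above the reactant at its lowest located minimum at PBE0-D3(BJ)/def2-SVP//B3LYP-D3(BJ)/def2-SVP in the gas phase that comes to 30.6 kcal/mol. For the climb itself we arrive at a barrier in electronic energy above the reactant at its lowest located minimum at B3LYP-D3(BJ)/def2-SVP in the gas phase that comes to 32.6 kcal/mol. The blind forecast of 31.0 kcal/mol for the barrier in electronic energy above the reactant at its lowest located minimum at B3LYP-D3(BJ)/def2-SVP in the gas phase lies 1.6 kcal/mol under the calculated value and counts as a hit.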